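At the reactant end of the path, before any bond has started to change, two separate molecules are present, and the whole change is drawn as `O=c1o[cH:8][cH:2][cH:3][c:7]1C(F)(F)F.CC(=O)[C:6]#[CH:5]>>CC(=O)[C:6]1=[CH:5][C@:7]2(C(F)(F)F)C(=O)O[C@H:8]1[CH:2]=[CH:3]2`. The step drawn here, read from left to right, is a Diels-Alder reaction of a 2-pyrone with an alkyne.

The pyrone `O=c1o[cH:8][cH:2][cH:3][c:7]1C(F)(F)F` is a six-membered ring of five carbons and one oxygen. Reading round it from the ring oxygen, the atoms are C8, C2, C3, C7 and the ring carbonyl carbon, which closes back to the ring oxygen. C8 carries a hydrogen and is bonded to the ring oxygen. C2 and C3 each carry a hydrogen. C7 carries the trifluoromethyl group and is bonded to the ring carbonyl carbon. The alkyne `[CH:5]#[C:6]C(C)=O` has C5 and C6 joined by its triple bond: C5 is the terminal carbon and carries a hydrogen, and C6 carries the acetyl group.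

Two bonds form, both between the two molecules: C7-C5 and C8-C6. The carbon with the trifluoromethyl group thus meets the hydrogen-bearing end of the alkyne, and the carbon bonded to the ring oxygen meets the carbon with the acetyl group. No bond is drawn as breaking. Within the pyrone, C7-C3 drops to a single bond, C2-C8 drops to a single bond, and C3-C2 rises to a double bond. C5-C6 is a triple bond in the alkyne and a double bond in the product.

The product `CC(=O)[C:6]1=[CH:5][C@@:7]2(C(F)(F)F)[CH:3]=[CH:2][C@@H:8]1OC2=O` is bicyclic, with C7 and C8 as its bridgeheads. Three bridges of two atoms each run between them: C5 and C6; C3 and C2; and the ring carbonyl carbon with the ring oxygen. C7 is now bonded to four carbons: that of the trifluoromethyl group, the ring carbonyl carbon, C3 and C5. C8 is bonded to a hydrogen, the ring oxygen, C2 and C6. The acetyl group on C6 stands next to the bridgehead C8, and the hydrogen-bearing C5 stands next to the bridgehead C7. The path through the saddle point connects these two ends.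

A bond's progress is the share made of its change in Wiberg bond order from end to end of the path; the energies, electronic, in the gas phase, at B3LYP-D3(BJ)/def2-SVP, count from the complex of the two partners. 23.0 kcal/mol is the barrier, -33.8 kcal/mol the reaction energy. The saddle point in numbers: C7-C5 2.32 Å (bond order 0.30) and C8-C6 2.13 Å (bond order 0.36). The 157 steps of its class, computed alike, have a median of 33% for how far the two forming bonds have come at the saddle point, and eight of ten lie between 31% and 35%; here it is 33% on the mean: this step lies inside that span. Halved at the median of their reaction energies, -31.9 kcal/mol, these steps show a median of 32% at the saddle points of the more downhill half and of 34% in the other half: in this class the bonds have come less far at the saddle points of the more downhill steps; this step is of the more downhill half. Beside two other classes computed alike, from the most downhill on, each with its median reaction energy and the median of how far the bonds have come at its saddle points: 39 steps of the kind a 1,3-dipolar cycloaddition of a nitrile imine to an imine: -52.4 kcal/mol, 21%; this step's own class, 157 steps: -31.9 kcal/mol, 33%; 509 steps of the kind a Cope rearrangement: -2.0 kcal/mol, 49%. On a next step of this step's class allow for 2 points to either side of the class's median: eight of ten or more of its steps lie within that; less far the more downhill that next step is.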